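Trust nothing but the drawing, and start with what it demands: in `C/[N+:3]([CH2-:9])=[CH:2]/C#N.C[N:5]=[CH2:4]>>C[N:3]1[CH2:9][N:5](C)[CH2:4][C@H:2]1C#N` two bonds have to be made, C2-C4 and C9-N5, and no bond has to be broken outright. Read the partners atom by atom, and check each claim against the labels. The dipole `C/[N+:3]([CH2-:9])=[CH:2]/C#N` has a chain of three atoms: C9, a methylene end with a formal negative charge; N3 in the middle, with a formal positive charge and a methyl group; and C2, which bears the cyano group and one hydrogen. The imine `C[N:5]=[CH2:4]` offers C4, a methylene end, double-bonded to N5, which bears a methyl group. C4-N5 drops to a single bond, and so does C2-N3. C9 stays joined to N3 and takes on N5 as a new neighbour; C2 stays joined to N3 and takes on C4. The cyano group remains on C2, and the methyl groups remain on N3 and N5.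

The step drawn here, read from left to right, is a 1,3-dipolar cycloaddition of an azomethine ylide to an imine.

The drawn product `C[N:3]1[CH2:9][N:5](C)[CH2:4][C@H:2]1C#N` holds a ring of five atoms and carries no formal charge. C2 is drawn there with a defined configuration. The drawing leaves open how high the barrier is and where on the path the transition state lies.

A sceptic asks for the terms before any number: energies are given in electronic energy at B3LYP-D3(BJ)/def2-SVP in the gas phase and a barrier is counted from the complex of the two partners, unless something else is named. Also, the bond orders are of Wiberg's kind, in the IAO basis.

How far apart do C2 and C4 stand, and C9 and N5, at a point on the climb? The point at 26% of the stretch of the path in which the bonds change has an electronic energy at B3LYP-D3(BJ)/def2-SVP in the gas phase of 5.1 kcal/mol above the complex of the two partners, with 2.60 Å for C2-C4 (bond order 0.18), 2.23 Å for C9-N5 (0.23).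

Where, then, does the transition state lie? The transition state comes at 36% of the stretch of the path in which the bonds change. How high does it stand? The calculation finds a 5.9 kcal/mol barrier at B3LYP-D3(BJ)/def2-SVP in the gas phase, in electronic energy, above the complex of the two partners, and beside it a 7.4 kcal/mol barrier at ωB97M-V/def2-TZVP//B3LYP-D3(BJ)/def2-SVP in the gas phase, in electronic energy, above the complex of the two partners. Is that early or late, going by C2-C4 and C9-N5? Early or late is judged here by the bond orders: on average the two forming bonds have come 29% of their way at the transition state (early under 40%, late over 60%), which makes it early; the place on the way, in per cent of the stretch, is a second measure. The path runs in one stage. The transition state is endo: the methyl group on N5 points to the side of N3, the dipole's middle atom.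

What do C2-C4 and C9-N5 show further down the path? The point at 77% of the stretch of the path in which the bonds change has an electronic energy at B3LYP-D3(BJ)/def2-SVP in the gas phase of 17.5 kcal/mol below the complex of the two partners, with 2.09 Å for C2-C4 (bond order 0.65), 1.51 Å for C9-N5 (0.94). From the point at 77% of that stretch the energy has 22.1 kcal/mol yet to fall to the minimum at the product end of the path. The calculation gives a reaction energy of -39.6 kcal/mol at B3LYP-D3(BJ)/def2-SVP in the gas phase, in electronic energy, between the minima at the two ends of the path.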